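`CC(=O)/[CH:2]=[N+:4](/C)[O-:9].COC(OC)[C:5]#[CH:6]`

Five atoms make up the ring in which the bonds change: C2, N4, O9, C5 and C6. The step as drawn is `CC(=O)/[CH:2]=[N+:4](/C)[O-:9].COC(OC)[C:5]#[CH:6]>>COC(OC)[C:5]1=[CH:6][C@@H:2](C(C)=O)[N:4](C)[O:9]1`.

The step drawn here, read from left to right, is a 1,3-dipolar cycloaddition of a nitrone to an alkyne.

Three of the ring atoms come from `CC(=O)/[CH:2]=[N+:4](/C)[O-:9]`. C2 carries one hydrogen and the acetyl group and is drawn with a double bond to N4. N4 bears a methyl group and a formal positive charge, and O9, bonded to N4, bears a formal negative charge. The other two ring atoms come from `COC(OC)[C:5]#[CH:6]`, where C5 and C6 share a triple bond. C6 carries a hydrogen, and C5 carries the carbon with the two methoxy groups.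

Now read `COC(OC)[C:5]1=[CH:6][C@@H:2](C(C)=O)[N:4](C)[O:9]1` against the two partners. Two bonds form: C2-C6 and O9-C5. C2-N4 drops to a single bond, and C6-C5 is drawn double in place of triple, so the new ring holds one double bond. N4 and O9 carry no formal charge in this drawing.

In what comes, unless the sentence names something else, read every energy as electronic energy at B3LYP-D3(BJ)/def2-SVP in the gas phase and every barrier as measured from the complex of the two partners. Throughout, the bond orders are of Wiberg's kind, in the IAO basis and the charges are IAO charges.

How far apart are C2 and C6, and O9 and C5, on the path? Once 25% of the stretch of the path in which the bonds change lies behind, the electronic energy at B3LYP-D3(BJ)/def2-SVP in the gas phase has come to 14.6 kcal/mol above the complex of the two partners; C2-C6 measures 2.38 Å (bond order 0.16), O9-C5 measures 2.25 Å (0.16).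

Where does the transition state lie? 42% of the stretch of the path in which the bonds change lies before the transition state.

How high does it stand? The calculation gives a 17.4 kcal/mol barrier at B3LYP-D3(BJ)/def2-SVP in the gas phase, in electronic energy, above the complex of the two partners. Beside it stands an 18.3 kcal/mol barrier at ωB97M-V/def2-TZVP//B3LYP-D3(BJ)/def2-SVP in the gas phase, in electronic energy, above the complex of the two partners. The transition state has the s-trans shape: the non-reacting carbonyl group on C2 has its oxygen on the side of its bond to C2 away from the double bond C2-N4.

How far have the two forming bonds come at the transition state? The two forming bonds have made 32% of their change in bond order at the transition state, on average: by that measure (under 40% early, over 60% late) it is early; where it lies on the way, in per cent of the stretch, is another measure. Along the whole of this step, along the path the bonds change in one stage.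

What do C2-C6 and O9-C5 measure then, past the transition state? Once 96% of the stretch of the path in which the bonds change lies behind, the electronic energy at B3LYP-D3(BJ)/def2-SVP in the gas phase has come to 24.5 kcal/mol below the complex of the two partners; C2-C6 measures 1.57 Å (bond order 0.94), O9-C5 measures 1.46 Å (0.96).

From the point at 96% of that stretch the energy has 12.5 kcal/mol yet to fall to the minimum at the product end of the path. The whole step comes out at a -37.0 kcal/mol reaction energy at B3LYP-D3(BJ)/def2-SVP in the gas phase, in electronic energy, between the minima at the two ends of the path.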